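`FC(F)(F)c1ccc([N:4]=[N+:2]=[N-:9])cc1.C=CC[CH:8]=[CH2:1]>>C=CC[C@H:8]1[N:9]=[N:2][N:4](c2ccc(C(F)(F)F)cc2)[CH2:1]1`

`FC(F)(F)c1ccc([N:4]=[N+:2]=[N-:9])cc1.COC(=O)O[CH:8]=[CH2:1]>>COC(=O)O[C@@H:8]1[N:9]=[N:2][N:4](c2ccc(C(F)(F)F)cc2)[CH2:1]1`

As drawn, from left to right, either reaction is a 1,3-dipolar cycloaddition of an azide to an alkene.

Same in both: the azide, an aryl azide whose ring carries a trifluoromethyl group. The aryl ring is on N4, N2 is the middle atom of the chain and N9 is its free end. The trifluoromethyl group sits para to N4 on that ring. Also the same: each alkene has one substituent, with C1 as the unsubstituted methylene end and C8 as the carbon carrying the group. The allyl member uses an open-chain diene with two terminal double bonds, and the methoxycarbonyloxy member uses vinyl methyl carbonate.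

Bond changes, same for both: two bonds form, N4-C1 and N9-C8. C1-C8 drops to a single bond, and N4-N2 drops to a single bond. No bond breaks outright as drawn.

The one changed group is on C8, directly on an atom taking a new bond. In the allyl member, C8 carries a three-carbon chain attached through its methylene carbon, and that chain ends in a second carbon-carbon double bond, untouched in the drawn product. In the methoxycarbonyloxy member, C8 carries an oxygen, which is attached to a carbonyl carbon bearing a methoxy group.

Products: each is a five-membered ring of three nitrogens and two carbons, with the aryl ring on N4, C1 as a ring methylene and the varied group still on C8.

The zero of both barriers is the separated molecules; no structure is optimised anew in the solvent model: the geometries are the gas-phase ones; every barrier below is an electronic energy at B3LYP-D3(BJ)/def2-SVP; which barrier is the lower is said only for gaps over 1.0 kcal/mol.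

In the gas phase the calculation gives 11.7 kcal/mol for the allyl member and 15.0 kcal/mol for the methoxycarbonyloxy member, a gap of 3.3 kcal/mol with the allyl member as the lower.

In a conductor-like polarizable continuum model of toluene one finds a barrier of 12.4 kcal/mol for the allyl member and of 15.8 kcal/mol for the methoxycarbonyloxy member: the allyl member has the lower barrier, by 3.4 kcal/mol.

Between the gas phase and the conductor-like model of toluene the two barriers move by +0.7 kcal/mol (the allyl member) and +0.8 kcal/mol (the methoxycarbonyloxy member); the gap, the methoxycarbonyloxy member's barrier less the allyl member's, goes from +3.3 kcal/mol to +3.4 kcal/mol: a move of 0.1 kcal/mol.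

Over 490 counted pairs, made of 505 reactions of this class, barriers move by 0.8 kcal/mol in the median, gaps by 0.3 kcal/mol, each taken without its sign; in eight of ten pairs the gap moves by 0.6 kcal/mol at most; among the 278 pairs with a called gap in the gas phase the order is the same in the conductor-like model of toluene for 253, the other way round for none and too close to call for 25; the count takes in this pair too.

For a further pair of this class, what the gap is in the gas phase serves as the estimate in the conductor-like model of toluene, and eight of ten stay within 0.6 kcal/mol of that; a single barrier is another matter: its median move, 0.8 kcal/mol, is at least twice the gap's, 0.3 kcal/mol; the 0.6 kcal/mol comes from the spread of the gaps' moves and says nothing of the error of the continuum model.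

With 0.1 kcal/mol, the move of this pair's gap lies within the allowance of 0.6 kcal/mol; the order of the two holds, with the allyl member the lower in the gas phase as in the conductor-like model of toluene.

How often such an estimate holds was counted on some computed cases of the class; for further cases it may hold less often.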